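What is the barrier of this step in two kinds of calculation, and what do I allow for on a next step of its kind?

Start with the groups at the reacting atoms in `C[C:2](C)(C)[C@H:5](N)[CH2:9][O:6]N>>C[C:2](C)(C)[CH2:9][C@H:5](N)[O:6]N`: the reactant is an open-chain amine in which C2, the central carbon of a tert-butyl group, is bonded to C5; C5, a stereocentre as drawn, bears an amino group and a hydrogen; C9 is a methylene bonded to C5; and O6 on C9 carries an amino group of its own. Sorted by what happens to the bonds, this step stands with steps that start from one molecule, from two public data sets, recomputed alike, in which likewise a carbon-carbon bond forms, a carbon-oxygen bond forms, a carbon-carbon bond breaks and a carbon-oxygen bond breaks. The class takes in which changing bonds share an atom and leaves out all else in a structure; in size the members go up to 10 non-hydrogen atoms.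

Four bonds change. C2-C5 breaks and C2-C9 forms, which carries the tert-butyl group from C5 over to its neighbour C9. C9-O6 breaks and C5-O6 forms, which carries the oxygen the other way, from C9 to C5. At the saddle point C2, C5, C9 and O6 form a ring of four atoms. The product is an isomer of the reactant: C9 is now a methylene between the tert-butyl group and C5, and C5 now bears O6 beside its amino group, so one carbon holds a nitrogen and an oxygen.

Gas phase, electronic energies, barriers from the minimum at the reactant end of the path; the geometries come from B3LYP-D3(BJ)/def2-SVP. This step's barrier is 84.6 kcal/mol at B3LYP-D3(BJ)/def2-SVP and 92.9 kcal/mol at ωB97M-V/def2-TZVP: it moves by +8.3 kcal/mol. The 95 steps of its class computed alike show +4.9 kcal/mol in the median for that change, eight of ten between +1.5 kcal/mol and +8.1 kcal/mol: this step lies over the upper end of that span. For a next step of this class computed alike, add the class's median to its barrier at B3LYP-D3(BJ)/def2-SVP and allow 3.4 kcal/mol either way for the barrier at ωB97M-V/def2-TZVP: it held in eight of ten or more of these steps. Left as it stands, this step's 84.6 kcal/mol at B3LYP-D3(BJ)/def2-SVP lies 8.3 kcal/mol from its barrier at ωB97M-V/def2-TZVP; the sum with the median, 89.5 kcal/mol, is 3.4 kcal/mol off, within the allowance; the allowance is the greater distance from the median to an end of the span, so a step past the end nearer the median may still lie within it. The 95 steps counted include this step.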